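`CC(C)(C)[C:9]([C:3](C)=[O:2])=[C:1](C)[CH3:5]`

A tert-butyl group and an acetyl group sit on C9 of the enone in `CC(C)(C)[C:9]([C:3](C)=[O:2])=[C:1](C)[CH3:5]>>CC(C)(C)/[C:9](=[C:3](\C)[OH:2])[C:1](C)=[CH2:5]`, and C9 is joined by its double bond to C1, which carries two methyl groups, one of them the reacting methyl group C5. The step drawn here, read from left to right, is a [1,5] sigmatropic shift of hydrogen from a methyl group, cis to the carbonyl group, to the oxygen of an enone or enal, giving a dienol. The reacting atoms form a chain that runs from C5 through C1 and C9 to C3 and ends at the carbonyl oxygen O2; C3 also carries the methyl group of the acetyl unit, and C5 carries the migrating hydrogen H5 beside two further hydrogens. H5-C5 breaks and H5-O2 forms, with H5 passing from one end of the chain to the other. Along the chain, C5-C1 rises to a double bond, C1-C9 drops to a single bond, C9-C3 rises to a double bond, and C3-O2 drops to a single bond. In the dienol, C5 is a methylene end and O2 is a hydroxyl oxygen on C3. Electronic energies in the gas phase, barriers from the reactant at its lowest located minimum; both levels on geometries from B3LYP-D3(BJ)/def2-SVP. From M06-2X/def2-TZVP to ωB97M-V/def2-TZVP this step's barrier goes from 33.0 kcal/mol to 33.6 kcal/mol: by +0.6 kcal/mol. In its class 225 steps are computed alike, median move +0.5 kcal/mol; the middle eight tenths reach from +0.2 kcal/mol to +0.8 kcal/mol: this step lies inside that span. The ωB97M-V/def2-TZVP barrier of a next step computed alike is estimated from its M06-2X/def2-TZVP barrier by adding the class's median, and 0.3 kcal/mol is the allowance: of the steps counted, eight of ten or more bear that out. By themselves this step's two barriers differ by 0.6 kcal/mol; counting the median in, the sum is 33.5 kcal/mol, the distance 0.1 kcal/mol: within the allowance. This step is itself among the 225 steps counted.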